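On seeing `COC(=O)[N-:5][N+:6](C)=[CH2:4].CC[C:3]#[CH:9]>>CC[C:3]1=[CH:9][CH2:4][N:6](C)[N:5]1C(=O)OC`, the forecaster thought the ester group on N5 would damp the dipole.

As drawn, from left to right, this step is a 1,3-dipolar cycloaddition of an azomethine imine to an alkyne. Partner A is `[CH2:4]=[N+:6](C)[N-:5]C(=O)OC`, which bears C4, N5 and N6, and partner B is `[CH:9]#[C:3]CC`, which bears C3 and C9.

What can be read off the drawing? In partner A, C4 is a methylene end doubly bonded to N6, which carries a methyl group and the positive formal charge. N6 is also bonded to N5, which carries the negative formal charge and the ester group. In partner B, C9 is the terminal alkyne carbon and C3 is the internal one, bearing the ethyl group. Two bonds form, C4-C9 and N5-C3. C4-N6 drops to a single bond. The triple bond between C3 and C9 gives way to a ring double bond. N5 and C3 become neighbours in the ring, and so do C4 and C9. The product holds a five-membered ring, and its ester group stays on a ring nitrogen.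

How high should the climb be from these structures? The forecaster reasoned that an alkyne with no activating group would react with the damped dipole over a raised barrier. It reasoned that this barrier should stand above that of an electron-poor dipolarophile. The forecaster argued that a bimolecular step should also pay for its lost translational and rotational entropy in the free-energy barrier.

Where should the two new bonds stand at the transition state? The forecaster expected C4-C9 to be the further advanced of the two, with C9 an open terminal carbon. N5-C3 was expected to stay the longer, given the ethyl group on C3 and the delocalisation of N5 into the ester group.

And how far along the path should that point lie? The forecaster pictured both bonds roughly midway to their final state, and it concluded that the transition state would be central.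

The calculation answers with a saddle point that has a single imaginary frequency of 378i cm-1. Set against a C4-C9 distance of 1.51 Å at the product end of the path, the optimised structure shows a C4-C9 distance of 2.13 Å at the transition state. The forecast of 2.20 Å for C4-C9 proved 0.07 Å too long, which counts as a hit.

The carbon-nitrogen contact comes next. Set against an N5-C3 distance of 1.42 Å at the product end of the path, the same structure holds an N5-C3 distance of 2.52 Å at the transition state. The forecast of 2.35 Å for N5-C3 proved 0.17 Å too short.

Charges are IAO charges and bond orders are Wiberg bond orders in the IAO basis, at B3LYP-D3(BJ)/def2-SVP. How far have the bonds come at this point? The two forming bonds show a C4-C9 bond order of 0.36 at the transition state and an N5-C3 bond order of 0.18. The bonds already present in the reactants show a C4-N6 bond order of 1.39 and a C9-C3 bond order of 2.53. C4-C9 has made 35% of its change in bond order, and N5-C3 has made 17% of its change in bond order. On average the two forming bonds stand at 26% of their change in bond order. The blind forecast that the transition state would be central does not hold: the transition state is early.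

Now the sequence of the two forming bonds. Along the path N5-C3 lags behind C4-C9, and the path runs in one stage. In the motion across the saddle point, of the stretching of the two forming bonds in the imaginary mode, C4-C9 makes up 74%. The two bonds come out with a synchronicity of 0.66 at the transition state.

Next come the frontier orbitals of the separate molecules. Partner A has the HOMO of partner A at -6.2 eV at B3LYP-D3(BJ)/def2-SVP and the LUMO of partner A at -1.4 eV at B3LYP-D3(BJ)/def2-SVP. Partner B has the HOMO of partner B at -7.3 eV at B3LYP-D3(BJ)/def2-SVP and the LUMO of partner B at 1.0 eV at B3LYP-D3(BJ)/def2-SVP. Which pair of orbitals stands closer? The gap from the HOMO of partner B to the LUMO of partner A at B3LYP-D3(BJ)/def2-SVP, 5.8 eV, is smaller than the gap from the HOMO of partner A to the LUMO of partner B at B3LYP-D3(BJ)/def2-SVP, 7.2 eV.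

What does it cost to bring the two partners into this shape? Here the level is ωB97M-V/def2-TZVP//B3LYP-D3(BJ)/def2-SVP in the gas phase, energies are told in free energy (harmonic, 1 M) and a barrier is measured from the separated molecules, save where something else is named. The electronic distortion energy of partner A at B3LYP-D3(BJ)/def2-SVP in the gas phase, 12.8 kcal/mol, is larger than that of partner B, 9.0 kcal/mol. The 12.8 kcal/mol of electronic energy to distort partner A, the 9.0 kcal/mol of electronic energy to distort partner B and the electronic interaction energy of -19.3 kcal/mol between them add up to the barrier of 2.5 kcal/mol in electronic energy above the separated molecules at B3LYP-D3(BJ)/def2-SVP in the gas phase.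

And the step from end to end? The calculation arrives at a reaction energy of -47.3 kcal/mol at ωB97M-V/def2-TZVP//B3LYP-D3(BJ)/def2-SVP in the gas phase, in free energy (harmonic, 1 M), between the separate, relaxed molecules of the two sides.

The height of the climb remains. In the calculation, one set of structures, the saddle point and the minima on both sides as optimised at B3LYP-D3(BJ)/def2-SVP, gives a barrier in free energy (harmonic, 1 M) above the separated molecules in the gas phase of 14.3 kcal/mol at B3LYP-D3(BJ)/def2-SVP, 22.2 kcal/mol at B3LYP/6-31G(d), 18.9 kcal/mol at M06-2X/6-311+G(d,p), 13.4 kcal/mol at PBE0-D3(BJ)/def2-SVP and 19.6 kcal/mol at ωB97M-V/def2-TZVP. The blind forecast of 25.0 kcal/mol for the barrier in free energy (harmonic, 1 M) above the separated molecules at ωB97M-V/def2-TZVP//B3LYP-D3(BJ)/def2-SVP in the gas phase proved 5.4 kcal/mol too high.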